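The forecaster thought at once that the butenyl chain would be the only reacting part of the substrate. Drawn with labels on the reacting atoms, the reaction is `C([CH:4]=[CH2:9])COc1cccc(/C=N/n2c(-c3ccccc3)nc3c(cccc3)c2=O)c1.c1cc(F)ccc1[C:8]#[N+:3][O-:6]>>c1([C:8]2=[N:3][O:6][C@@H:4](CCOc3cccc(c3)/C=N/n3c(-c4ccccc4)nc4ccccc4c3=O)[CH2:9]2)ccc(cc1)F`. The forecaster saw the drawings, the bonds that change, the method and the questions, but no number.

Read left to right, the step is a cycloaddition of a nitrile oxide to a terminal alkene.

What do the labels mark? C9 is the terminal carbon of the alkene, and C4 is its inner carbon, which carries the chain to the ether oxygen. C8 is the carbon of the nitrile oxide and bears the fluorophenyl ring, while N3 and O6 are its nitrogen and oxygen. The bonds C9-C8 and C4-O6 form.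

How should this alkene behave? The forecaster reasoned that the ether oxygen would exert only a weak inductive pull. It reasoned that the quinazolinone and hydrazone portions would be too remote to matter, so the alkene should behave like a simple monosubstituted olefin.

How long should the forming bonds be at the transition state? The forecaster expected C9-C8 to run ahead of C4-O6. It reasoned that C9 would be accessible and that C8 would have to bend away from linearity as it began to bond. The forecaster expected O6 to stay further out beside the alkyl-bearing C4, with the polarisation of the alkene favouring a longer contact.

What should the barrier cost? The forecaster reasoned that the cost would come mainly from bending the dipole and from lost conjugation with the aryl ring. It judged that the alkyl substituent would help a little and that the para fluorine would have almost no net effect. It assumed that dispersion between the large substrate and the fluorophenyl ring would lower the electronic barrier somewhat in the gas phase.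

Now the calculation. Energies and geometries rest on OrbMol v2, which is a neural network potential. The potential stands in for ωB97M-V/def2-TZVPD. A small network trained on like steps at the potential's target DFT level corrected geometries and energies alike. The measure is gas-phase electronic energy, from the separated molecules.

How do the two sides compare in energy? The calculation shows a reaction energy of -51.4 kcal/mol between the isolated, relaxed molecules of the two sides.

And how high is the transition state? The step has an activation barrier of 12.2 kcal/mol. The blind forecast of 11.0 kcal/mol for the barrier proved 1.2 kcal/mol too low. The barrier comes from one initial conformer.

Next come the bonds themselves. The charges and the Wiberg bond orders were taken from GFN2-xTB. Within the alkene and the nitrile oxide stand C9-C4 with a bond order of 1.70 at the transition state, C8-N3 with a bond order of 2.06 and N3-O6 with a bond order of 1.38.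

What of the new carbon-carbon bond? It comes out at a C9-C8 distance of 1.51 Å in the path's last minimum. Against that stand C9-C8 with a bond order of 0.26 at the transition state and a C9-C8 distance of 2.19 Å in the transition state. The forecast of 2.22 Å for C9-C8 ended up 0.03 Å too long.

And the new carbon-oxygen bond? Here the figure is a C4-O6 distance of 1.45 Å at the path's end. Beside it stand C4-O6 with a bond order of 0.17 at the saddle point and a C4-O6 distance of 2.31 Å at the saddle. The guess of 2.42 Å for C4-O6 turned out 0.11 Å too long.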